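`O=C/[CH:2]=[CH:6]/[O:3][CH2:5][CH:9]=[CH2:4]`

The ring where the bonds change has six atoms: C2, C6, O3, C5, C9 and C4. At the saddle point they form a boat, with the formyl group on C2 turned s-trans to the C2-C6 double bond. The whole reaction, with labels on the reacting atoms: `O=C/[CH:2]=[CH:6]/[O:3][CH2:5][CH:9]=[CH2:4]>>O=C[C@H:2]([CH2:4][CH:9]=[CH2:5])[CH:6]=[O:3]`.

The reactant is `O=C/[CH:2]=[CH:6]/[O:3][CH2:5][CH:9]=[CH2:4]`, an open-chain ether with O3 at its centre. On one side of O3 sits C6, a carbon with one hydrogen, doubly bonded to C2. C2 also has one hydrogen, and it carries a formyl group, the one group on the ring that is not part of the ring itself. That double bond is drawn (E), with the formyl group and O3 on opposite sides of it. On the other side of O3 sits C5, a methylene carbon. Next comes C9, with one hydrogen, and then C4, the methylene end of a terminal double bond. Read along the chain, C2 and C4 are the two ends, with four atoms between them.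

Now the step itself. C2-C4 forms and O3-C5 breaks in the same step, while C6-O3 rises to a double bond, C5-C9 rises to a double bond, C2-C6 drops to a single bond and C9-C4 drops to a single bond.

The product is `O=C[C@H:2]([CH2:4][CH:9]=[CH2:5])[CH:6]=[O:3]`. C2 now bears its hydrogen, the original formyl group, C6 and C4. C6 and O3 make up a new formyl group, so C2 ends up with two formyl groups. The three-carbon chain now hangs from C2 by its other end: C4 is a methylene carbon on C2, C9 keeps its hydrogen, and C5 is the new methylene end of a terminal double bond. The ether link is gone.

For this reaction's class there is a card, counted over 54 reactions that we computed ourselves; as drawn, each is a Claisen-type [3,3]-sigmatropic rearrangement of an allyl vinyl or allyl aryl ether, sulfide or amine, and each has a path that joins its two ends; all of them are computed here along the path that passes through a boat-shaped saddle point, start from a 1-substituted allyl vinyl ether, and vary in the (E) group on the end carbon of the vinyl part. At ωB97M-V/def2-TZVP//B3LYP-D3(BJ)/def2-SVP in the gas phase, all energies are electronic; a barrier counts from the minimum at the reactant end of the path. The card's barriers have a median of 36.1 kcal/mol; eight of ten lie between 34.3 kcal/mol and 37.4 kcal/mol. How far such an estimate carries, the members show: left out in turn and given the median of the others, they are missed by 0.9 kcal/mol on the mean; for 94% of them the estimate lies within two kcal/mol. The card's estimate for this reaction, made without it, comes to 36.0 kcal/mol. Computed for this reaction itself, the barrier is 37.7 kcal/mol. That lies over the upper end of the span of the card's middle eight tenths. The estimate came out 1.7 kcal/mol too low, a miss larger than the card's mean error of 0.9 kcal/mol. At the saddle point, C2-C4: between 2.41 Å and 2.51 Å in eight of ten of the card's reactions, 2.45 Å by the card's estimate, 2.42 Å in the calculation; O3-C5: between 1.98 Å and 2.04 Å in eight of ten of the card's reactions, 2.01 Å by the card's estimate, 2.05 Å in the calculation. The saddle point is central, judged by how far the bond changes have come.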